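In the step `C[N:7](C)C.CCC[C@@H:8](C)[Br:2]>>CCC[C@H:8](C)[N+:7](C)(C)C.[Br-:2]`, the nitrogen N7 carries three methyl groups, while the carbon C8 carries a hydrogen, a methyl group, a propyl group and the bromine atom Br2. The new bond N7-C8 forms and C8-Br2 breaks. Two neutral molecules thereby give a cation with its formal charge on N7 and a bromide anion, and the product is drawn with the configuration at C8 inverted.

As drawn, from left to right, this step is a Menshutkin reaction (an amine with an alkyl halide).

Two questions arise from these structures: how high the saddle point lies, and where the products lie. The forecaster reasoned that the methyl and propyl groups on C8 would stand in the way of the incoming nitrogen and raise the barrier. The forecaster reasoned that the three methyl groups on N7 would add to that cost. The forecaster expected bromine to be a good leaving group, with a weak carbon-bromine bond that should offset part of the cost. The forecaster concluded that the barrier would be that of a sluggish substitution at such a centre.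

For the products, the forecaster argued that exchanging a weaker carbon-bromine bond for a stronger carbon-nitrogen bond would favour them. The forecaster expected the cost of creating two separate ions to work against that gain. The forecaster thought that screening by the polar medium would leave the balance on the side of the products.

To put figures on this, what follows is electronic energy at ωB97M-V/def2-TZVP on geometries from B3LYP-D3(BJ)/ma-def2-SVP (with p functions on hydrogen) in a conductor-like polarizable continuum model of acetonitrile wherever nothing else is named, with each barrier counted from the separated molecules; the geometries were optimised in that medium too. The calculation gives a 12.7 kcal/mol barrier in electronic energy above the separated molecules at ωB97M-V/def2-TZVP//B3LYP-D3(BJ)/ma-def2-SVP (with p functions on hydrogen) in a conductor-like polarizable continuum model of acetonitrile. As to the height of the saddle point, the blind forecast of 27.0 kcal/mol for the barrier in electronic energy above the separated molecules at ωB97M-V/def2-TZVP//B3LYP-D3(BJ)/ma-def2-SVP (with p functions on hydrogen) in a conductor-like polarizable continuum model of acetonitrile lies 14.3 kcal/mol over the calculated value.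

Other kinds of energy can be quoted for this one saddle point. Zero-point energy enters first, with a 13.3 kcal/mol barrier in electronic energy with zero-point energy above the separated molecules at ωB97M-V/def2-TZVP//B3LYP-D3(BJ)/ma-def2-SVP (with p functions on hydrogen) in a conductor-like polarizable continuum model of acetonitrile. Enthalpy brings a 13.5 kcal/mol barrier in enthalpy above the separated molecules at ωB97M-V/def2-TZVP//B3LYP-D3(BJ)/ma-def2-SVP (with p functions on hydrogen) in a conductor-like polarizable continuum model of acetonitrile. Going from electronic energy to enthalpy at B3LYP-D3(BJ)/ma-def2-SVP (with p functions on hydrogen) in a conductor-like polarizable continuum model of acetonitrile moves the barrier, counted from the separated molecules, by 0.8 kcal/mol, which counts as about the same.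

Free energy is the next kind. Going from electronic energy to free energy (harmonic, 1 atm) at B3LYP-D3(BJ)/ma-def2-SVP (with p functions on hydrogen) in a conductor-like polarizable continuum model of acetonitrile raises the barrier, counted from the separated molecules, by 11.6 kcal/mol. The barrier itself comes to a 24.3 kcal/mol barrier in free energy (harmonic, 1 atm) above the separated molecules at ωB97M-V/def2-TZVP//B3LYP-D3(BJ)/ma-def2-SVP (with p functions on hydrogen) in a conductor-like polarizable continuum model of acetonitrile. The treatment of low modes after Grimme yields a 25.1 kcal/mol barrier in free energy (low modes after Grimme, 1 atm) above the separated molecules at ωB97M-V/def2-TZVP//B3LYP-D3(BJ)/ma-def2-SVP (with p functions on hydrogen) in a conductor-like polarizable continuum model of acetonitrile.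

The standard state of a free energy for dissolved molecules is the reference concentration or pressure to which every species is referred. The harmonic treatment then yields a 22.4 kcal/mol barrier in free energy (harmonic, 1 M) above the separated molecules at ωB97M-V/def2-TZVP//B3LYP-D3(BJ)/ma-def2-SVP (with p functions on hydrogen) in a conductor-like polarizable continuum model of acetonitrile. The treatment after Grimme yields a 23.3 kcal/mol barrier in free energy (low modes after Grimme, 1 M) above the separated molecules at ωB97M-V/def2-TZVP//B3LYP-D3(BJ)/ma-def2-SVP (with p functions on hydrogen) in a conductor-like polarizable continuum model of acetonitrile. Going from electronic energy to free energy (low modes after Grimme, 1 M) at B3LYP-D3(BJ)/ma-def2-SVP (with p functions on hydrogen) in a conductor-like polarizable continuum model of acetonitrile raises the barrier, counted from the separated molecules, by 10.6 kcal/mol.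

Where the step leads comes last. The path ends with a -23.8 kcal/mol reaction energy in electronic energy between the minima at the two ends of the path at B3LYP-D3(BJ)/ma-def2-SVP (with p functions on hydrogen) in a conductor-like polarizable continuum model of acetonitrile. The same minima carry a -23.3 kcal/mol reaction energy in electronic energy between the minima at the two ends of the path at ωB97M-V/def2-TZVP//B3LYP-D3(BJ)/ma-def2-SVP (with p functions on hydrogen) in a conductor-like polarizable continuum model of acetonitrile. The separated molecules show a -22.4 kcal/mol reaction energy in electronic energy between the separate, relaxed molecules of the two sides at ωB97M-V/def2-TZVP//B3LYP-D3(BJ)/ma-def2-SVP (with p functions on hydrogen) in a conductor-like polarizable continuum model of acetonitrile. The blind forecast of -5.0 kcal/mol for the reaction energy in electronic energy between the separate, relaxed molecules of the two sides at ωB97M-V/def2-TZVP//B3LYP-D3(BJ)/ma-def2-SVP (with p functions on hydrogen) in a conductor-like polarizable continuum model of acetonitrile lies 17.4 kcal/mol over the calculated value.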